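Start with what sits next to sulfur in the reaction as drawn, `CC(=O)c1ccc([C:9]2=[CH:3][CH:7]=[CH:5][CH2:2][S:6]2)cc1>>CC(=O)c1ccc([C:9](/[CH:3]=[CH:7]\[CH:5]=[CH2:2])=[S:6])cc1`: on one side of S6 stands C2, a ring carbon that carries two hydrogens, and on the other side stands C9, which carries a benzene ring with an acetyl group at its para position.

The step drawn here, read from left to right, is a six-electron ring opening of a 2H-thiopyran, in which the bond from sulfur to the saturated ring carbon breaks, to an open-chain thiocarbonyl compound with a cis middle double bond.

What do you have on the left? A six-membered ring of S6, C9, C3, C7, C5 and C2, with double bonds drawn between C9 and C3 and between C7 and C5, and one hydrogen each on C3, C7 and C5. And on the right? An open chain that runs from S6 through C9, C3, C7 and C5 to C2, with C2 now a methylene end and sulfur at the opposite end, bonded to C9 alone. What sits at C9 on that side? Sulfur, C3 and the benzene ring.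

Which bond is gone? S6-C2, the ring bond between sulfur and the carbon with two hydrogens. Which bonds are new? You find no new connection between two atoms that were apart in the ring; the double bonds change places along the same atoms instead. S6-C9 rises to a double bond, and C2-C5 rises to a double bond as well. C7-C3 also rises to a double bond. C3-C9 drops to a single bond, and C5-C7 drops to a single bond.

Reaction energies are differences between the reactant and the product, each at its lowest located minimum; the geometries come from B3LYP-D3(BJ)/def2-SVP and stay the same at both levels; electronic energies in the gas phase are used throughout.

This step's reaction energy is 16.1 kcal/mol at B3LYP-D3(BJ)/def2-SVP and 20.3 kcal/mol at ωB97M-V/def2-TZVP, a shift of +4.2 kcal/mol.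

Within the class, over 290 counted steps, the median shift is +5.6 kcal/mol, with eight of ten between +3.8 kcal/mol and +7.0 kcal/mol; among those counted, this step lies inside that span.

With a further step of this class in hand, the estimate of the reaction energy at ωB97M-V/def2-TZVP is the value at B3LYP-D3(BJ)/def2-SVP plus 5.6 kcal/mol, allowing 1.8 kcal/mol (how far that span reaches from its median); the margin is on the shift between the two levels alone, not on how accurate either level is.

Worked on this step, 16.1 kcal/mol plus 5.6 kcal/mol makes 21.7 kcal/mol; the value computed at ωB97M-V/def2-TZVP is 20.3 kcal/mol; the difference, 1.4 kcal/mol, is inside the margin.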